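`CCC[N-:2]/[N+:1](C)=[N:6]/C.Cl[C:5]#[CH:9]`

How much does the barrier of this ring closure change when the group on N2 is propyl in one member and phenyl in the other?

Let us begin with what is drawn. The propyl member is `CCC[N-:2]/[N+:1](C)=[N:6]/C.Cl[C:5]#[CH:9]>>CCC[N:2]1[N:1](C)[N:6](C)[C:5](Cl)=[CH:9]1`, and the phenyl member is `C/[N:6]=[N+:1](\C)[N-:2]c1ccccc1.Cl[C:5]#[CH:9]>>C[N:6]1[N:1](C)[N:2](c2ccccc2)[CH:9]=[C:5]1Cl`. In both, the chain of three nitrogens runs N2, N1, N6. N1 carries a methyl group and the formal positive charge, N6 carries a methyl group, and N2 carries the formal negative charge and the group that varies. On the alkyne, C5 bears the chlorine and C9 bears a hydrogen. Two new bonds form, N2-C9 and N6-C5, and a ring of five atoms closes. The triple bond C5-C9 drops to a double bond, and the double bond N1-N6 drops to a single bond. The group we are changing therefore sits directly on an atom that acquires a new bond, and everything else in the two molecules is drawn alike.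

From these structures one would expect the group on N2 to act through the lone pair on that atom. The forecaster reasoned that the phenyl ring would draw that lone pair into its own ring and make N2 a weaker nucleophile. The forecaster expected part of this conjugation to be lost as N2 bonds to C9. The forecaster thought that a propyl chain would keep the lone pair on N2 and would have no conjugation to give up. The forecaster concluded that the propyl member would have the lower barrier, and that the two members would differ by a gap owed to the lost conjugation.

Unless something else is named, an energy here is an electronic energy at ωB97M-V/def2-TZVP on geometries from B3LYP-D3(BJ)/def2-SVP in the gas phase, and a barrier is counted from the separated molecules. The blind forecast that the propyl member would have the lower barrier does not hold: the barrier in electronic energy above the separated molecules at ωB97M-V/def2-TZVP//B3LYP-D3(BJ)/def2-SVP in the gas phase for the propyl member, 16.7 kcal/mol, is higher than that for the phenyl member, 15.2 kcal/mol. On the size of the gap, the blind forecast of 2.5 kcal/mol for the gap by which the propyl member would lie below the other, both barriers taken in electronic energy above the separated molecules at ωB97M-V/def2-TZVP//B3LYP-D3(BJ)/def2-SVP in the gas phase, came out 4.0 kcal/mol too large. Setting the two members side by side, the barrier in electronic energy above the separated molecules at ωB97M-V/def2-TZVP//B3LYP-D3(BJ)/def2-SVP in the gas phase of the propyl member lies 1.5 kcal/mol above that of the phenyl member.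

Now take each transition state in turn. The bond orders are of Wiberg's kind, in the IAO basis and the charges are IAO charges, at B3LYP-D3(BJ)/def2-SVP. Having changed the group on N2, a chemist asks about N2-C9, and then about N6-C5 at the other end of the chain. N2-C9 and N6-C5 are about equally far along at the transition state of the propyl member, and N6-C5 and N2-C9 are about equally far along at the transition state of the phenyl member. On how evenly the two bonds change, the synchronicity at the transition state of the phenyl member, 0.93, is smaller than that at the transition state of the propyl member, 0.99. As for the place on the path, the transition state is early in both members. The two members are about the same in the mean share of their change in bond order that the two forming bonds have made, the charge on N2, the charge on C5 and the charge on C9, all at the transition state. At the nitrogen that closes onto C5, the charge on N6 at the transition state of the phenyl member, -0.22 e, is more positive than that at the transition state of the propyl member, -0.25 e.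

Where does the step end? With the ring closed, the reaction energy in electronic energy between the separate, relaxed molecules of the two sides at ωB97M-V/def2-TZVP//B3LYP-D3(BJ)/def2-SVP in the gas phase for the propyl member, -58.7 kcal/mol, is higher than that for the phenyl member, -63.2 kcal/mol. Finally, returning to the barriers, the barrier in electronic energy above the separated molecules at B3LYP-D3(BJ)/def2-SVP in the gas phase for the phenyl member, 11.4 kcal/mol, and that for the propyl member, 12.4 kcal/mol, are about the same.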